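On the nitrone `C=C/[CH:3]=[N+:6](/C)[O-:7]`, C3 carries a vinyl group and one hydrogen and is double-bonded to N6. N6 carries a methyl group and O7, and the drawing puts a positive charge on N6 and a negative charge on O7. The partner is the terminal alkyne `FC(F)[C:8]#[CH:1]`. Its C8 carries a difluoromethyl group, its C1 carries one hydrogen, and a triple bond joins the two carbons. The vinyl group next to C3 and the difluoromethyl group on C8 are the only carbon groups on the atoms that get new bonds. In the same step, C3-C8 forms between the nitrone carbon and the substituted alkyne carbon, and O7-C1 forms between the nitrone oxygen and the alkyne's end carbon. C3-N6 drops to a single bond, and C8-C1 goes from a triple to a double bond. The product is `C=C[C@H:3]1[N:6](C)[O:7][CH:1]=[C:8]1C(F)F`, with a new five-membered ring of C3, N6, O7, C1 and C8. C3 is now a saturated ring carbon, C1 and C8 are the ring's two alkene carbons, and the drawn charges on N6 and O7 are gone.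

This reaction's class has a card (a summary in numbers, counted over reactions of one class), which rests on 43 reactions of our own computing; each is, as drawn, a 1,3-dipolar cycloaddition of a nitrone to an alkyne; these reactions all pair a nitrone with a terminal alkyne; of each the card counts the path that bonds the substituted carbon of the alkyne to the carbon end of the dipole. Among the card's reactions the group on the nitrone's carbon and the group on the triple bond change; that is all in which they differ as drawn. At ωB97M-V/def2-TZVP//B3LYP-D3(BJ)/def2-SVP in the gas phase, all energies are electronic; a barrier counts from the separated molecules. 9.8 kcal/mol is the card's median barrier, and 7.8 kcal/mol to 16.5 kcal/mol holds eight of ten of its barriers. The card checks itself: one member is left out and estimated by the median of the rest, and so each in turn; the mean miss is 2.6 kcal/mol, and for 53% of the members the estimate comes within two kcal/mol. Made without this reaction, the estimate is 9.9 kcal/mol. 9.5 kcal/mol is the barrier from this reaction's own calculation. Against the card's middle eight tenths this barrier lies inside the span. The estimate came out 0.4 kcal/mol too high, a miss smaller than the card's mean error of 2.6 kcal/mol. At the saddle point, in eight of ten of the card's reactions C3-C8 measures between 2.22 Å and 2.32 Å; the card's estimate is 2.25 Å, the calculated length 2.26 Å; in eight of ten of the card's reactions O7-C1 measures between 1.95 Å and 2.09 Å; the card's estimate is 2.02 Å, the calculated length 1.97 Å.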